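Two groups sit next to the reacting atoms in `CC(=O)OC[C:5]#[N+:6][CH-:8][C:7](C)=[CH2:4]>>CC(=O)OC[C:5]1=[N:6][CH:8]=[C:7](C)[CH2:4]1`: a methyl group on C7, and on C5 a methylene carbon that carries the acetate ester through its oxygen. As drawn, from left to right, this step is a 1,5-electrocyclisation of a C-vinyl nitrile ylide. The molecule on the left is an open chain, and its reacting part runs C4, C7, C8, N6, C5. C4 and C7 make up the vinyl part, with C4 as a terminal methylene carrying two hydrogens. C8 carries one hydrogen and the formal negative charge, and it links C7 to N6. N6 holds the formal positive charge and stands in the triple bond of the ylide, with C5 as the carbon of that bond. The molecule on the right is a neutral five-membered ring with one nitrogen. The one new bond is C5-C4, and it closes that ring. No bond is gone as drawn. C8-C7 rises to a double bond, and C7-C4 drops to a single bond. The carbon-nitrogen triple bond becomes a carbon-nitrogen double bond inside the ring. On the product side C4 is a ring methylene.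

By reaction energy is meant the difference between the reactant and the product, each at its lowest located minimum; all energies are electronic energies in the gas phase; the geometries come from B3LYP-D3(BJ)/def2-SVP and stay the same at both levels. At B3LYP-D3(BJ)/def2-SVP this step's reaction energy is -38.9 kcal/mol; at B3LYP-D3(BJ)/def2-TZVP it is -37.3 kcal/mol, a shift of +1.6 kcal/mol. In this class, with 99 steps counted, the same change of level shifts the reaction energy by +1.2 kcal/mol in the median, by +0.6 kcal/mol to +1.9 kcal/mol in eight of ten; among those counted, this step lies inside that span. For a further step of this class, the reaction energy at B3LYP-D3(BJ)/def2-TZVP is estimated as the one at B3LYP-D3(BJ)/def2-SVP plus 1.2 kcal/mol, give or take 0.7 kcal/mol (how far that span reaches from its median); what the margin covers is the shift's spread among the counted steps, not the error of either level. For this step the rule yields -38.9 kcal/mol plus 1.2 kcal/mol, that is -37.7 kcal/mol, where B3LYP-D3(BJ)/def2-TZVP gives -37.3 kcal/mol, a gap of 0.4 kcal/mol, inside the margin. On the same geometries the more reliable ωB97M-V/def2-TZVP gives this step a reaction energy of -46.6 kcal/mol.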